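`c1ccc(C[C@@H:3]2[CH:7]=[N:4][CH2:9]2)cc1`

Notes to self, benzyl case. Start with what hangs where. C3 carries the benzyl group and one hydrogen, so the phenyl ring stands one carbon away from the reacting atoms. C7 has one hydrogen, N4 has none, and C9 is a methylene end with two hydrogens. C3 is the one stereocentre of the reactant. The reactant as drawn holds a four-membered ring beside the phenyl ring. Going round it gives C3, C7, N4, C9 and back to C3, with the double bond between C7 and N4. The whole step as drawn: `c1ccc(C[C@@H:3]2[CH:7]=[N:4][CH2:9]2)cc1>>c1ccc(C/[CH:3]=[CH:7]\[N:4]=[CH2:9])cc1`. As drawn, from left to right, this step is a four-electron ring opening of a 1-azetine.

Bookkeeping from the two drawings. C3-C9 breaks and the ring is lost. C3-C7 rises to a double bond, N4-C9 rises to a double bond, and C7-N4 drops to a single bond. The product is an open chain with the benzyl group on C3 at one terminus and the methylene end C9 at the other. C7 and N4 stand in the middle of that chain, each joined to one of the two ends. The phenyl ring and the benzyl carbon are touched by no bond on the list.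

What would one guess from these drawings alone? The forecaster reasoned that stretching C3-C9 and twisting the ring ends would carry the main cost of the climb. It thought that the nitrogen in the ring should ease this somewhat against an all-carbon ring, because a polar carbon-nitrogen bond would tolerate the charge separation of a twisted transition state. The forecaster assumed that the benzyl group would act mostly as an alkyl group, since its saturated carbon should offer no conjugation to the new double bond. The forecaster reasoned that bond breaking and the twist would run on together, and that a moderately exothermic step should have a central transition state. One would then expect a single stage, with no intermediate on the way.

Now the path itself, read from the reactant end. Unless something else is named, an energy here is an electronic energy at B3LYP-D3(BJ)/def2-SVP in the gas phase, and a barrier is counted from the minimum at the reactant end of the path. By bond order is meant the Wiberg bond order in the IAO basis, by charge the IAO charge. The bond to keep an eye on is C3-C9, the one that breaks. What are its length and bond order on the way up? In the calculation, 27% into the stretch of the path in which the bonds change, the electronic energy at B3LYP-D3(BJ)/def2-SVP in the gas phase stands at 33.4 kcal/mol above the minimum at the reactant end of the path; C3-C9 is 2.01 Å long (bond order 0.78).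

Next question: how high is the top of the profile? The computed saddle point gives a barrier of 38.4 kcal/mol in electronic energy above the minimum at the reactant end of the path at B3LYP-D3(BJ)/def2-SVP in the gas phase. Beside it goes a barrier of 41.7 kcal/mol in electronic energy above the minimum at the reactant end of the path at ωB97M-V/def2-TZVP//B3LYP-D3(BJ)/def2-SVP in the gas phase. On the height of the climb, the blind forecast of 30.0 kcal/mol for the barrier in electronic energy above the minimum at the reactant end of the path at B3LYP-D3(BJ)/def2-SVP in the gas phase was 8.4 kcal/mol too low.

Where on the stretch does that top lie? The transition state lies at 44% of the stretch of the path in which the bonds change. For the breaking bond, C3-C9 reaches half of its change at 48% of that stretch. The blind forecast that the transition state would be central holds: judged by how far the bond changes have come, the transition state is central. How many stages does the profile have? The forecast that the path would run in one stage holds: the path has a single stage.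

Past the top, the energy and the breaking bond are worth one more look. On the computed path, 95% into the stretch of the path in which the bonds change, the electronic energy at B3LYP-D3(BJ)/def2-SVP in the gas phase stands at 12.3 kcal/mol above the minimum at the reactant end of the path; C3-C9 is 2.55 Å long (bond order 0.12). The point at 95% of that stretch is not the path's end: its energy stands 18.0 kcal/mol above the minimum at the product end of the path. The step has a reaction energy of -5.7 kcal/mol in electronic energy between the minima at the two ends of the path at B3LYP-D3(BJ)/def2-SVP in the gas phase.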